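`[CH:2]#[N+:4][S-:9].C[C:1](C)=[CH:5]C=O>>C[C:1]1(C)[CH:2]=[N:4][S:9][C@@H:5]1C=O`

`[CH:2]#[N+:4][S-:9].C[C:1](C)=[CH:5]CC#N>>C[C:1]1(C)[CH:2]=[N:4][S:9][C@@H:5]1CC#N`

The two reactions drawn here belong to one class: read from left to right, each is a 1,3-dipolar cycloaddition of a nitrile sulfide to an alkene.

The single change between the two structures is the group on C5: a formyl group in the formyl member, a cyanomethyl group in the cyanomethyl member. Each reaction joins the same nitrile sulfide to an alkene. The nitrile sulfide is a chain of three atoms, with a hydrogen on C2, a formal positive charge on N4 and a formal negative charge on S9. In the alkene, C1 carries two methyl groups, and C5 carries one hydrogen and the varied group. In both members two bonds form: C2-C1 and S9-C5. C1-C5 drops to a single bond, and C2-N4, drawn triple in the nitrile sulfide, is drawn double in the product. The varied group stands directly on C5, an atom that gains a bond. In the formyl member the carbonyl carbon is the atom bonded to C5; in the cyanomethyl member a methylene carbon is bonded to C5 and bears the cyano group. No bond within either group forms or breaks. Each product is a five-membered ring of three carbons, one nitrogen and one sulfur. Its ring runs through C1, C2, N4, S9 and C5, with the two methyl groups on C1 and the varied group on C5.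

The energies in both media rest on the geometries optimised in the gas phase; the two barriers have the same kind of zero: the separated molecules; the kind of energy and the level stay the same throughout: electronic energy, at B3LYP-D3(BJ)/def2-SVP; at 1.0 kcal/mol or less a gap counts as too close to call.

The formyl member's barrier stands at 4.2 kcal/mol and the cyanomethyl member's at 5.8 kcal/mol in the gas phase; the formyl member's is the lower by 1.6 kcal/mol.

In a conductor-like polarizable continuum model of acetonitrile, the formyl member has a barrier of 6.4 kcal/mol and the cyanomethyl member one of 8.8 kcal/mol; the gap is 2.4 kcal/mol, and the lower barrier is the formyl member's.

Between the gas phase and the conductor-like model of acetonitrile the two barriers move by +2.2 kcal/mol (the formyl member) and +3.0 kcal/mol (the cyanomethyl member); the gap between the two, counted as the cyanomethyl member's barrier less the formyl member's, changes from +1.6 kcal/mol to +2.4 kcal/mol, by 0.8 kcal/mol.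

Over 522 counted pairs, made of 364 reactions of this class, the same change of medium moves a barrier by 2.9 kcal/mol in the median and a pair's gap by 0.6 kcal/mol, sizes without sign; eight of ten gaps move by 1.2 kcal/mol or less; the order that is called in the gas phase, in 284 pairs, stands in the conductor-like model of acetonitrile in 235, is turned round in 1 and is too close to call in 48; this pair is one of those counted.

Turning to a further pair of the class, the estimate of the gap in the conductor-like model of acetonitrile is the gap in the gas phase, to within 1.2 kcal/mol in eight cases of ten; the barriers themselves move at least twice as far: 2.9 kcal/mol in the median against 0.6 kcal/mol; these numbers leave aside how near the continuum model comes to the truth.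

This pair's own move of the gap, 0.8 kcal/mol, lies within the 1.2 kcal/mol that covers eight cases of ten; the pair's order holds: the formyl member has the lower barrier in the gas phase and in the conductor-like model of acetonitrile.

How often such an estimate holds was counted on some computed cases of the class; for further cases it may hold less often.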